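In the step `CC(=O)O[c:8]1nc[cH:5][n:6][n:2]1.CS[C:3]#[CH:9]>>CS[c:3]1[cH:5]cn[c:8](OC(C)=O)[cH:9]1.[N:6]#[N:2]`, an acetoxy group sits on C8 of the triazine ring and a methylthio group sits on C3 of the alkyne. As drawn, from left to right, this step is a Diels-Alder reaction of a triazine or pyridazine with an alkyne in which dinitrogen leaves in the same kinetic step. From the saddle point the path followed at this level leads down to the aromatic ring and dinitrogen and passes the bicyclic adduct's geometry without stopping at a minimum. In the triazine `CC(=O)O[c:8]1nc[cH:5][n:6][n:2]1`, C8 is bonded to the acetoxy oxygen, to N2 and to the ring's third nitrogen, while C5 carries a hydrogen and is bonded to N6; N2 and N6 are bonded to each other. C8 and C5 stand opposite each other in this six-membered ring. The alkyne `[CH:9]#[C:3]SC` joins C3 to C9 by a triple bond, and C9 carries a hydrogen. Two bonds form, C8-C9 and C5-C3: the oxygen-bearing ring carbon meets the hydrogen-bearing alkyne carbon, and the sulfur-bearing alkyne carbon meets the hydrogen-bearing ring carbon. Two bonds break, C8-N2 and N6-C5, and N2 and N6 leave as `N#N`. In the product `CS[c:3]1[cH:5]cn[c:8](OC(C)=O)[cH:9]1`, C9 stands between C8 and C3, and the ring as drawn has five carbons and one nitrogen. Every barrier is taken from the separated molecules; the level is B3LYP-D3(BJ)/def2-SVP throughout, and the kind of energy is electronic; a solvent model enters by single points alone, on the geometries optimised in the gas phase. This step's barrier stands at 20.2 kcal/mol in a conductor-like polarizable continuum model of acetonitrile and at 20.6 kcal/mol in the SMD (solvation model based on density) continuum model of acetonitrile, and the shift is +0.4 kcal/mol. Across the 208 steps counted in this class, the shifts centre on a median of +0.9 kcal/mol, with eight of ten inside +0.4 kcal/mol to +1.4 kcal/mol; this step is one of the counted; it lies at the lower edge of that span. Should a further step of the class come up, its barrier in the conductor-like model of acetonitrile plus 0.9 kcal/mol stands for the one in the SMD model of acetonitrile, in most cases within 0.5 kcal/mol (so far does the span reach from its median); what the margin covers is the shift's spread among the counted steps, not a model's error; at 0.5 kcal/mol the margin is over half of the median's 0.9 kcal/mol: the rule says which way the barrier shifts rather than how far. On the present step 20.2 kcal/mol plus 0.9 kcal/mol comes out at 21.1 kcal/mol; the barrier computed in the SMD model of acetonitrile is 20.6 kcal/mol, a distance of 0.5 kcal/mol, inside the margin; without the 0.9 kcal/mol of the rule the gap is 0.4 kcal/mol, the smaller of the two: here the 0.9 kcal/mol takes the estimate further off.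

How often such an estimate holds was counted on some computed cases of the class; for further cases it may hold less often.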